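Let us start with what we can read off the drawings. The parent is `N[c:6]1[cH:5][cH:4]o[n:2]1`, a five-membered ring with an amino group on C6; in the labelled form, `N[c:6]1[n:2]o[cH:4][cH:5]1`, N2 and C4 are both joined to the ring oxygen. The step we are asking about is `N[c:6]1[n:2]o[cH:4][cH:5]1>>N[C:6]1=[CH:5][CH:4]2O[N:2]12`. The new bond C4-N2 forms across the ring, and nothing breaks. The product, `N[C:6]1=[CH:5][CH:4]2O[N:2]12`, is a four-membered ring sharing an edge with a three-membered one. Our second compound, `[H]/N=C/[c:4]1[cH:5][c:6](N)[n:2]o1`, keeps all of this and replaces the hydrogen on C4 by a trans iminomethyl group, ending at `[H]/N=C/C12C=C(N)N1O2`. The change therefore sits directly on an atom that takes up a new bond.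

What would one say from the structures alone? The forecaster reasoned that the iminomethyl group conjugates with the ring in the starting material, and mistakenly took this conjugation to extend, through C5, to the amino group on C6, whose lone pair in fact feeds the C6-N2 bond and not the iminomethyl group. It expected this conjugation to be switched off once C4 pyramidalizes on the way to a saturated carbon. The forecaster argued that a group which stabilizes the starting material more than the transition state would add to the barrier. It thought that any help from the imine toward charge developing at C4 should be weak. It therefore expected the hydrogen member to have the lower barrier, with a gap between the two.

Before we write up any energies, the convention: barriers are counted from the minimum at the reactant end of the path; unless something else is named they are given in electronic energy, in the gas phase, at ωB97M-V/def2-TZVP//B3LYP-D3(BJ)/def2-SVP. On the ordering, the blind forecast that the hydrogen member would have the lower barrier does not hold: the barrier in electronic energy above the minimum at the reactant end of the path at ωB97M-V/def2-TZVP//B3LYP-D3(BJ)/def2-SVP in the gas phase for the iminomethyl (trans) member, 89.7 kcal/mol, is lower than that for the hydrogen member, 90.8 kcal/mol. As to the size of the separation, the blind forecast of 2.5 kcal/mol for the gap by which the hydrogen member would lie below the other, both barriers taken in electronic energy above the minimum at the reactant end of the path at ωB97M-V/def2-TZVP//B3LYP-D3(BJ)/def2-SVP in the gas phase, came out 3.6 kcal/mol too large. Going from one compound to the other, the barrier in electronic energy above the minimum at the reactant end of the path at ωB97M-V/def2-TZVP//B3LYP-D3(BJ)/def2-SVP in the gas phase of the iminomethyl (trans) member lies 1.1 kcal/mol below that of the hydrogen member.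

Now we look at the two saddle points. The transition state is early in both members. For the charges, charges are IAO charges and bond orders are Wiberg bond orders in the IAO basis, at B3LYP-D3(BJ)/def2-SVP. We begin at the substituted carbon, where the charge on C4 at the transition state of the hydrogen member, 0.30 e, is more negative than that at the transition state of the iminomethyl (trans) member, 0.40 e. At its bonding partner, the charge on N2 at the transition state of the hydrogen member, -0.33 e, and that at the transition state of the iminomethyl (trans) member, -0.33 e, are about the same. Where the step ends is the remaining question, and the calculation finds that the reaction energy in electronic energy between the minima at the two ends of the path at ωB97M-V/def2-TZVP//B3LYP-D3(BJ)/def2-SVP in the gas phase for the hydrogen member, 67.0 kcal/mol, and that for the iminomethyl (trans) member, 66.8 kcal/mol, are about the same. Finally, at the level of the geometries themselves, the parent shows a barrier of 93.7 kcal/mol in electronic energy above the minimum at the reactant end of the path at B3LYP-D3(BJ)/def2-SVP in the gas phase for the hydrogen member. The substituted compound comes to a barrier of 93.0 kcal/mol in electronic energy above the minimum at the reactant end of the path at B3LYP-D3(BJ)/def2-SVP in the gas phase for the iminomethyl (trans) member.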